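The reactant end of the path holds two partners, and the reaction as drawn is `C=C/[CH:5]=[N+:4](/C)[CH2-:1].c1ccc([C:7]#[CH:8])nc1>>C=C[C@@H:5]1[N:4](C)[CH2:1][C:7](c2ccccn2)=[CH:8]1`. The molecule on the left is an open chain of three atoms, C5, N4 and C1. C5 carries a vinyl group and a hydrogen, and it is drawn doubly bonded to N4. N4 carries a methyl group and the formal positive charge. C1 is a methylene end and carries the formal negative charge. The molecule beside it is a terminal alkyne. C8 carries a hydrogen, C7 carries a pyridine ring through the ring carbon next to the ring nitrogen, and a triple bond joins the two.

Two bonds form, C5-C8 and C1-C7. C5-N4 drops to a single bond, and C8-C7 is drawn as a double bond on the right-hand side. The product as drawn holds a five-membered ring with one nitrogen and one carbon-carbon double bond in it, and the formal charges are gone. The vinyl group and the pyridine ring remain as substituents on that ring.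

As drawn, from left to right, this step is a 1,3-dipolar cycloaddition of an azomethine ylide to an alkyne.

The path can now be followed from the reactant end. For what comes, energies are given in electronic energy at B3LYP-D3(BJ)/def2-SVP in the gas phase, unless something else is named, and a barrier is counted from the complex of the two partners. Throughout, by bond order is meant the Wiberg bond order in the IAO basis, by charge the IAO charge. The path runs in one stage.

Where does the transition state lie? The transition state comes at 28% of the stretch of the path in which the bonds change. And how far have the bond changes come at that point? Judged by how far the bond changes have come at the transition state, 21% on average (under 40% early, over 60% late), the transition state is early; the per cent of the stretch says where it lies on the way, which is another measure. How high does the transition state stand? The calculation gives a 5.8 kcal/mol barrier at B3LYP-D3(BJ)/def2-SVP in the gas phase, in electronic energy, above the complex of the two partners. Beside it stands a 5.6 kcal/mol barrier at ωB97M-V/def2-TZVP//B3LYP-D3(BJ)/def2-SVP in the gas phase, in electronic energy, above the complex of the two partners.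

The atoms to watch on the way are C5 and C8, and C1 and C7. What separates each pair beyond the transition state? At 50% of the stretch of the path in which the bonds change the electronic energy at B3LYP-D3(BJ)/def2-SVP in the gas phase is 0.8 kcal/mol below the complex of the two partners, with C5-C8 at 2.07 Å (bond order 0.56), C1-C7 at 2.21 Å (0.46).

Now the same two pairs, C5 with C8 and C1 with C7, at the close of the stretch. At 99% of that stretch the energy is -52.0 kcal/mol, with C5-C8 at 1.57 Å (bond order 0.96), C1-C7 at 1.56 Å (0.95). The point at 99% of that stretch is not the path's end: its energy stands 20.0 kcal/mol above the minimum at the product end of the path. The step as a whole carries a reaction energy of -72.0 kcal/mol at B3LYP-D3(BJ)/def2-SVP in the gas phase, in electronic energy, between the minima at the two ends of the path.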